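The bonds to be made in `COC(=O)[C:6]#[N+:4][N-:5]C.N#C/[CH:7]=[CH:3]\C#N>>COC(=O)[C:6]1=[N:4][N:5](C)[C@@H:3](C#N)[C@H:7]1C#N` are C6-C7 and N5-C3. As drawn, from left to right, this step is a 1,3-dipolar cycloaddition of a nitrile imine to an alkene. The nitrile imine supplies the chain of atoms C6, N4 and N5, and the alkene supplies the atoms C7 and C3. As drawn, C6 carries a methyl ester group and is joined to N4 by a triple bond. N4 bears the formal positive charge and has no substituent of its own. N5 bears the formal negative charge and a methyl group, and a single bond joins it to N4. In the alkene, a double bond joins C7 and C3. Each of these two carbons carries one hydrogen and one cyano group, and the two cyano groups stand cis to each other. Neither reactant contains a ring. The two ends of the chain are the atoms that receive the new bonds: C6 is linked to C7, and N5 is linked to C3. At the saddle point the reacting atoms C6, N4, N5, C3 and C7 form a ring of five atoms. C7-C3 drops to a single bond, and the triple bond C6-N4 becomes a double bond. The product is a neutral five-membered ring with two adjacent nitrogen atoms and three carbon atoms, and it has no formal charges left. In this ring C6 bears the ester group, N5 bears its methyl group and two ring bonds, and C3 and C7 are stereocentres, each with its hydrogen and its cyano group. Counted from the complex of the two partners: electronic energies, gas phase, geometries from B3LYP-D3(BJ)/def2-SVP throughout. At B3LYP-D3(BJ)/def2-SVP the saddle point lies 4.7 kcal/mol below the separated molecules and above the complex to which they first bind, 8.9 kcal/mol below them: the barriers here count from that complex. One caution: in a basis of this size each partner borrows the other's basis functions once the two are close, which lowers the complex and the transition state by a few kcal/mol against the separated molecules (basis-set superposition). At B3LYP-D3(BJ)/def2-SVP this step's barrier is 4.2 kcal/mol, at ωB97M-V/def2-TZVP 6.8 kcal/mol: a move by +2.6 kcal/mol. The 285 steps of its class computed alike show +1.8 kcal/mol in the median for that change, eight of ten between +0.5 kcal/mol and +3.1 kcal/mol: this step lies inside that span. The barrier at B3LYP-D3(BJ)/def2-SVP with the class's median added came within 1.3 kcal/mol of the barrier at ωB97M-V/def2-TZVP in eight of ten or more of these steps: allow for as much on a next step of the class. For this step the sum is 6.0 kcal/mol and the barrier at ωB97M-V/def2-TZVP 6.8 kcal/mol: 0.8 kcal/mol apart, within the allowance; without the median added the miss is 2.6 kcal/mol; this step is itself among the 285 steps counted.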